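`O[CH:8]1[O:6][CH2:4][CH2:3]1`

The bonds to be broken and rebuilt here all run among C8, O6, C4 and C3: `O[CH:8]1[O:6][CH2:4][CH2:3]1>>O[CH:8]=[O:6].[CH2:4]=[CH2:3]`. A carbon-carbon bond breaks, a carbon-oxygen bond breaks, a carbon-carbon single bond becomes a double bond and a carbon-oxygen single bond becomes a double bond: this pattern the step shares with the other members of its class, steps that start from one molecule, all from two public data sets, all recomputed at one level. Of a structure only the changing bonds, and which of them have an atom in common, decide on membership; 9 non-hydrogen atoms is the largest member's size. The reactant, `O[CH:8]1[O:6][CH2:4][CH2:3]1`, is a saturated ring of one oxygen and three carbons. Going round it, C8 is bonded to O6, O6 to C4, C4 to C3, and C3 back to C8. C8 is the ring carbon bonded to two oxygens: O6 in the ring and the oxygen of the hydroxyl group outside it, and a single hydrogen completes its valence. C4 and C3 are both methylene groups, each with two hydrogens, and C4 is the one bonded to the ring oxygen. Two ring bonds, opposite each other, are cut: C8-C3 breaks and C4-O6 breaks. The remaining two ring bonds stay between their atoms: C4-C3 rises to a double bond and C8-O6 rises to a double bond. Two separate molecules result: `C=C`, ethene, made of the two methylene groups, and `[O:6]=[CH:8]O`, formic acid, in which C8 now bears O6 as a carbonyl oxygen beside its hydroxyl group and its hydrogen. One level throughout, B3LYP-D3(BJ)/def2-SVP, geometries and harmonic frequencies included; 298.15 K, an ideal gas at 1 atm; in this class one molecule passes through the saddle point; each barrier is taken from the minimum at the reactant end of the path. A Gibbs free energy of activation adds to the electronic barrier the changes in zero-point energy, thermal enthalpy and, times minus the temperature, entropy. In free energy the barrier of this step reads 47.9 kcal/mol, in electronic energy 51.2 kcal/mol: they differ by the correction, -3.3 kcal/mol. By itself the entropy term is -0.6 kcal/mol: on one molecule's way to the saddle point, translation and nearly all rotation stay as they were. The class is counted over 90 steps: their median correction is -3.5 kcal/mol, and four in five of them fall between -4.6 kcal/mol and -2.7 kcal/mol; the step told here lies inside that range. Taking 3.5 kcal/mol off the electronic barrier of each of these steps gave the one in free energy to within 1.1 kcal/mol in at least four cases in five: the margin to keep. What the median correction gives here, 47.7 kcal/mol, misses the computed 47.9 kcal/mol by 0.2 kcal/mol: inside the margin.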